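Both paths start from the same two molecules, `COC(=O)[N-:8][N+:3](C)=[CH2:5]` and `Brc1ccc([C:1]#[CH:9])cc1`, and both have to do the same kind of work. The chain of three atoms in the former runs from C5, a methylene end joined to N3 by a double bond, through N3, which carries a methyl group and the positive formal charge, to N8, which carries the ester group and the negative formal charge. The latter has a triple bond between C1, which bears the bromophenyl ring, and C9, which bears a hydrogen. Each end of the chain has to find a carbon of that triple bond. C5 gets one new bond, N8 gets one new bond, C5-N3 drops to a single bond, and C1-C9 drops to a double bond. Each product holds a five-membered ring with one double bond.

What the drawings leave open is the pairing. C1 and C9 are different carbons, and two pairings exist. One pairing gives `COC(=O)[N-:8][N+:3](C)=[CH2:5].Brc1ccc([C:1]#[CH:9])cc1>>COC(=O)[N:8]1[N:3](C)[CH2:5][C:1](c2ccc(Br)cc2)=[CH:9]1`. In this substituted carbon at carbon path, C5-C1 forms and N8-C9 forms. The other gives `COC(=O)[N-:8][N+:3](C)=[CH2:5].Brc1ccc([C:1]#[CH:9])cc1>>COC(=O)[N:8]1[N:3](C)[CH2:5][CH:9]=[C:1]1c1ccc(Br)cc1`. In this substituted carbon at nitrogen path, C5-C9 forms and N8-C1 forms.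

A sceptic needs four answers that the drawings cannot supply. How long are the new bonds at each transition state? How high is each barrier? Can one path be named over the other at all? And what, if anything, distinguishes the two saddle points?

Distances come first, asked of each transition state in turn. The calculation finds 2.38 Å for C5-C1 and 2.12 Å for N8-C9 at the transition state of the substituted carbon at carbon path. The rival path shows 2.15 Å for C5-C9 and 2.53 Å for N8-C1 at the transition state of the substituted carbon at nitrogen path.

Distances give no height. How high does each path go? Unless the sentence names something else, read every energy as electronic energy at ωB97M-V/def2-TZVP on geometries from B3LYP-D3(BJ)/def2-SVP in the gas phase and every barrier as measured from the separated molecules. For the two paths, the barrier in electronic energy above the separated molecules at ωB97M-V/def2-TZVP//B3LYP-D3(BJ)/def2-SVP in the gas phase on the substituted carbon at nitrogen path, 6.0 kcal/mol, and that on the substituted carbon at carbon path, 6.8 kcal/mol, are about the same. How wide is the gap? The barrier in electronic energy above the separated molecules at ωB97M-V/def2-TZVP//B3LYP-D3(BJ)/def2-SVP in the gas phase of the substituted carbon at carbon path and that of the substituted carbon at nitrogen path lie 0.8 kcal/mol apart, which counts as about the same. Does that allow a name to be put on one path? The substituted carbon at nitrogen path and the substituted carbon at carbon path lie too close to name a winner.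

The products need their own look. On their side, the reaction energy in electronic energy between the separate, relaxed molecules of the two sides at ωB97M-V/def2-TZVP//B3LYP-D3(BJ)/def2-SVP in the gas phase on the substituted carbon at carbon path, -67.6 kcal/mol, is lower than that on the substituted carbon at nitrogen path, -65.6 kcal/mol.

Then the saddle points themselves. For this comparison, charges are IAO charges and bond orders are Wiberg bond orders in the IAO basis, at B3LYP-D3(BJ)/def2-SVP. Which new bond has come further in each? N8-C9 and C5-C1 are about equally far along at the transition state of the substituted carbon at carbon path. On the rival path, at the transition state of the substituted carbon at nitrogen path, C5-C9 is further along than N8-C1.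

Now the charges, atom by atom. At the methylene end, the charge on C5 at the transition state of the substituted carbon at nitrogen path, -0.15 e, and that at the transition state of the substituted carbon at carbon path, -0.15 e, are about the same. At the other end of the chain, the charge on N8 at the transition state of the substituted carbon at nitrogen path, -0.34 e, is more negative than that at the transition state of the substituted carbon at carbon path, -0.28 e. What of the two triple-bond carbons? The calculation places C1 with a charge of -0.10 e at the transition state of the substituted carbon at carbon path and C9 with a charge of -0.15 e. The rival path has C1 with a charge of 0.01 e at the transition state of the substituted carbon at nitrogen path and C9 with a charge of -0.24 e.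

Where along the way do these saddle points stand? The transition state is early in both paths.

One check remains. How do the barriers read at the level of the geometries themselves? The barrier in electronic energy above the separated molecules at B3LYP-D3(BJ)/def2-SVP in the gas phase on the substituted carbon at nitrogen path, -0.8 kcal/mol, is lower than that on the substituted carbon at carbon path, 1.7 kcal/mol.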